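`O[CH2:3]O.[H]/[N:7]=[CH:5]/[N:2]=[C:6]=C`

Let us begin with what sits on the reacting atoms. On one side we have C3, a carbon carrying two hydroxyl groups and the hydrogen H3. On the other side we have an open chain. N7 bears a hydrogen and is doubly bonded to C5, C5 carries one hydrogen and is joined to N2, and N2 is doubly bonded to C6, which carries a methylene end through a second double bond. We write the step like this: `O[CH2:3]O.[H]/[N:7]=[CH:5]/[N:2]=[C:6]=C>>C=[C:6](/[N:2]=[CH:5]\[NH2:7])[CH:3](O)O`.

Now we read the two sides against each other. C3-H3 breaks, and C3-C6 and N7-H3 are the new bonds. N7-C5 drops to a single bond, C5-N2 rises to a double bond, and C6-N2 drops to a single bond. The methylene end stays on C6, and both hydroxyl groups stay on C3. At the saddle point the reacting atoms C3, H3, N7, C5, N2 and C6 form a ring of six atoms. That saddle point and the minima on both sides were optimised at B3LYP-D3(BJ)/def2-SVP.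

Two questions stand open on the board. How high is this saddle point? And what number does each of our other levels give for it?

Barriers are counted from the separated molecules; unless something else is named they are given in electronic energy, in the gas phase, at B3LYP-D3(BJ)/def2-SVP. For this step, the calculation arrives at a barrier of 33.6 kcal/mol in electronic energy above the separated molecules at B3LYP-D3(BJ)/def2-SVP in the gas phase.

We now leave the saddle point and the minima on both sides as they stand and take single points on them, which brings us to a barrier of 41.7 kcal/mol in electronic energy above the separated molecules at M06-2X/def2-TZVP//B3LYP-D3(BJ)/def2-SVP in the gas phase. For the shift, going from B3LYP-D3(BJ)/def2-SVP to M06-2X/def2-TZVP//B3LYP-D3(BJ)/def2-SVP, in electronic energy in the gas phase, raises the barrier, counted from the separated molecules, by 8.1 kcal/mol.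

A further set of single points on those structures yields a barrier of 42.7 kcal/mol in electronic energy above the separated molecules at ωB97M-V/def2-TZVP//B3LYP-D3(BJ)/def2-SVP in the gas phase. And for this shift, going from B3LYP-D3(BJ)/def2-SVP to ωB97M-V/def2-TZVP//B3LYP-D3(BJ)/def2-SVP, in electronic energy in the gas phase, raises the barrier, counted from the separated molecules, by 9.2 kcal/mol.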